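Take the step as drawn, and read off which groups sit on the reacting atoms: `C[C:1](=O)[O:7]/[C:4](C)=[N:2]/c1cc(F)cc(F)c1>>C[C:1](=O)[N:2](c1cc(F)cc(F)c1)[C:4](C)=[O:7]`. As drawn, from left to right, this step is a Mumm rearrangement.

What do you see on the left? You see an open-chain molecule with O7 in the middle, bridging two carbons. On one side of O7 stands C1, the carbonyl carbon of an acetyl group: it carries a methyl group and a doubly bonded oxygen that bears no label. On the other side stands C4, which carries a methyl group of its own and a double bond to N2. And N2? Its other neighbour is a carbon of a phenyl ring with fluorine on both meta positions, and you find no bond between N2 and C1 in this structure.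

Now the right side. What is this molecule? It is an imide: N2 is the centre, bonded to C1, to C4 and to the difluorophenyl ring, and C1 and C4 are both carbonyl carbons, each with its methyl group. You count two neighbours at N2 on the left and three on the right; O7 has two neighbours on the left and one on the right.

Which bonds are new, and which are gone? N2-C1 forms. O7-C1 breaks, and C1 passes from O7 to N2. What about the bonds at C4? C4-O7 rises to a double bond, and C4-N2 drops to a single bond. No atom enters or leaves, and neither side carries a formal charge: the two structures are isomers.

The geometries come from B3LYP-D3(BJ)/def2-SVP and stay the same at both levels; a reaction energy is the difference between the reactant and the product, each at its lowest located minimum; all energies are electronic energies in the gas phase. This step's reaction energy is -13.1 kcal/mol at B3LYP-D3(BJ)/def2-SVP and -10.7 kcal/mol at B3LYP-D3(BJ)/def2-TZVP; the shift is +2.4 kcal/mol. Among the 147 steps counted for this class, the median shift is +2.1 kcal/mol, with eight of ten between +1.2 kcal/mol and +2.8 kcal/mol; this step is among those counted and lies inside that span. For a further step of this class, the class's rule gives that step's reaction energy at B3LYP-D3(BJ)/def2-TZVP as the one at B3LYP-D3(BJ)/def2-SVP plus 2.1 kcal/mol, allowing 0.9 kcal/mol (how far that span reaches from its median); the margin is on the shift between the two levels alone, not on how accurate either level is. On this step: -13.1 kcal/mol plus 2.1 kcal/mol gives -11.0 kcal/mol; at B3LYP-D3(BJ)/def2-TZVP the calculation gives -10.7 kcal/mol, 0.3 kcal/mol away, inside the margin.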